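Two carbon-carbon bonds have to be made, and no bond is lost altogether. The diene `F/[CH:9]=[CH:8]/[CH:1]=[CH2:4]` has the methylene end C4 and the fluorine-bearing end C9, with C1 and C8 between them. The alkene `CC(=O)/[CH:2]=[CH:6]/Cl` has C2, which carries the acetyl group, and C6, which carries the chlorine. Whichever way the two molecules meet, C1-C8 rises to a double bond, while C4-C1, C8-C9 and C2-C6 each drop to a single bond.

The fork lies in which ends pair up. In the ortho mode C4-C6 and C9-C2 form, and the fluorine and the acetyl group end up on neighbouring ring carbons. In the meta mode C4-C2 and C9-C6 form, and C6 stands between the ring carbons that carry those two groups. Each mode comes as an endo and as an exo path. The exo ortho path leads to `CC(=O)[C@H]1[C@H](F)C=CC[C@@H]1Cl`, the endo meta path to `CC(=O)[C@H]1CC=C[C@@H](F)[C@@H]1Cl`, the endo ortho path to `CC(=O)[C@@H]1[C@H](F)C=CC[C@H]1Cl` and the exo meta path to `CC(=O)[C@H]1CC=C[C@H](F)[C@@H]1Cl`. Each product holds a ring of six carbons. Three questions stay open. How far has each new bond come at each transition state? How high is each barrier? And does the pairing or the endo and exo shape matter for that height?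

At all four transition states the reacting atoms form a ring of six atoms, and the diene is s-cis. Now the distances, path by path. By bond order is meant the Wiberg bond order in the IAO basis, by charge the IAO charge, at B3LYP-D3(BJ)/def2-SVP. The optimised structure in the ortho mode has C4-C6 at 2.10 Å and C9-C2 at 2.45 Å at the transition state of the exo ortho path. In the meta mode the new labels are C4-C2 and C9-C6, and C9-C6 at the transition state of the endo meta path, 2.14 Å, is shorter than C4-C2, 2.34 Å. Back in the ortho mode, the calculation has C4-C6 at 2.10 Å and C9-C2 at 2.44 Å at the transition state of the endo ortho path. Once more in the meta mode, C9-C6 at the transition state of the exo meta path, 2.12 Å, is shorter than C4-C2, 2.37 Å.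

How high does each of these structures stand? Barriers are counted from the separated molecules; unless something else is named they are given in electronic energy, in the gas phase, at ωB97M-V/def2-TZVP//B3LYP-D3(BJ)/def2-SVP. The calculation comes to a barrier of 16.7 kcal/mol in electronic energy above the separated molecules at ωB97M-V/def2-TZVP//B3LYP-D3(BJ)/def2-SVP in the gas phase on the exo ortho path. Next stands a barrier of 17.5 kcal/mol in electronic energy above the separated molecules at ωB97M-V/def2-TZVP//B3LYP-D3(BJ)/def2-SVP in the gas phase on the endo meta path. The third structure has a barrier of 16.2 kcal/mol in electronic energy above the separated molecules at ωB97M-V/def2-TZVP//B3LYP-D3(BJ)/def2-SVP in the gas phase on the endo ortho path. The remaining one shows a barrier of 17.5 kcal/mol in electronic energy above the separated molecules at ωB97M-V/def2-TZVP//B3LYP-D3(BJ)/def2-SVP in the gas phase on the exo meta path.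

Do the two ortho paths, which make the same bonds, part from each other? The barrier in electronic energy above the separated molecules at ωB97M-V/def2-TZVP//B3LYP-D3(BJ)/def2-SVP in the gas phase of the exo ortho path and that of the endo ortho path lie 0.5 kcal/mol apart, which counts as about the same. The endo ortho path and the exo ortho path lie too close to name a winner.

Now the two modes side by side. Going from the endo ortho path to the endo meta path raises the barrier in electronic energy above the separated molecules at ωB97M-V/def2-TZVP//B3LYP-D3(BJ)/def2-SVP in the gas phase by 1.3 kcal/mol, from 16.2 kcal/mol to 17.5 kcal/mol. Likewise, going from the endo ortho path to the exo meta path raises the barrier in electronic energy above the separated molecules at ωB97M-V/def2-TZVP//B3LYP-D3(BJ)/def2-SVP in the gas phase by 1.3 kcal/mol, from 16.2 kcal/mol to 17.5 kcal/mol. Two pairs remain. The barrier in electronic energy above the separated molecules at ωB97M-V/def2-TZVP//B3LYP-D3(BJ)/def2-SVP in the gas phase on the exo ortho path, 16.7 kcal/mol, and that on the endo meta path, 17.5 kcal/mol, are about the same. The barrier in electronic energy above the separated molecules at ωB97M-V/def2-TZVP//B3LYP-D3(BJ)/def2-SVP in the gas phase on the endo meta path, 17.5 kcal/mol, and that on the exo meta path, 17.5 kcal/mol, are about the same. Across the four paths there is a range of 1.3 kcal/mol between the lowest and the highest value of the barrier in electronic energy above the separated molecules at ωB97M-V/def2-TZVP//B3LYP-D3(BJ)/def2-SVP in the gas phase in the series.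

What of the products at the far side of these saddle points? In rising order of the reaction energy in electronic energy between the separate, relaxed molecules of the two sides at ωB97M-V/def2-TZVP//B3LYP-D3(BJ)/def2-SVP in the gas phase: the exo ortho path, -49.4 kcal/mol; the exo meta path, -47.7 kcal/mol, and the endo meta path, -47.6 kcal/mol, and the endo ortho path, -47.2 kcal/mol, about the same.

Where do the transition states stand between the separated molecules and the products? The transition state is early in all four paths.

Which of the two new bonds has come further in the ortho mode? C4-C6 is further along than C9-C2 at the transition state of the endo ortho path, and at the transition state of the exo ortho path, C9-C2 is less advanced than C4-C6.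

The last question concerns the two alkene carbons, whose partners change from one mode to the other. What charge do C2 and C6 carry at these saddle points? In the ortho mode one structure has a charge of -0.23 e on C2 at the transition state of the exo ortho path and a charge of -0.10 e on C6. The meta mode has a charge of -0.19 e on C2 at the transition state of the endo meta path and a charge of -0.13 e on C6. In the ortho mode again stand a charge of -0.22 e on C2 at the transition state of the endo ortho path and a charge of -0.10 e on C6. The meta mode also offers a charge of -0.21 e on C2 at the transition state of the exo meta path and a charge of -0.12 e on C6.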